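Two new bonds have to be made in `Br[C:1]#[N+:7][O-:8].C/[CH:4]=[CH:2]\c1cccc(Cl)c1>>C[C@H:4]1[O:8][N:7]=[C:1](Br)[C@H:2]1c1cccc(Cl)c1`: C1-C2 and O8-C4. Nothing has to be broken outright as drawn. C2-C4 drops to a single bond, and C1-N7, drawn triple on the left, is drawn double on the right. O8 stays attached to N7 on both sides. Now read the two starting molecules. The first has bromine on C1, a formal plus charge on N7 and a formal minus charge on O8. The second carries a methyl group on C4 and a chlorinated benzene ring on C2. C1 bonds to the ring-bearing carbon C2 and O8 bonds to the methyl-bearing carbon C4, so a five-membered ring closes, made of C1, N7, O8, C4 and C2. Bromine stays on C1, and the product carries no formal charges.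

As drawn, from left to right, this step is a 1,3-dipolar cycloaddition of a nitrile oxide to an alkene.

Anyone planning this step has three plain questions. How high is the barrier to the transition state, where the reacting atoms form a ring of five atoms? How far does that number move when the same structures are priced by another method? And where does the step end up in energy?

The terms have to be clear before any number comes in. Unless the sentence names something else, read every energy as electronic energy at ωB97M-V/def2-TZVP on geometries from B3LYP-D3(BJ)/def2-SVP in the gas phase and every barrier as measured from the separated molecules. For this saddle point the calculation finds a barrier of 10.0 kcal/mol at ωB97M-V/def2-TZVP//B3LYP-D3(BJ)/def2-SVP in the gas phase, in electronic energy, above the separated molecules.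

That is one way of quoting the barrier, and the same saddle point has others. On the geometries optimised at B3LYP-D3(BJ)/def2-SVP, the saddle point's and those of the minima on both sides, the barrier in electronic energy above the separated molecules in the gas phase comes to 5.1 kcal/mol at B3LYP-D3(BJ)/def2-SVP, 2.5 kcal/mol at B3LYP-D3(BJ)/6-31G(d), 7.1 kcal/mol at B3LYP-D3(BJ)/def2-TZVP, 13.7 kcal/mol at M06-2X/def2-TZVP and 10.0 kcal/mol at ωB97M-V/def2-TZVP.

Next come the shifts. With B3LYP-D3(BJ)/def2-SVP as the reference, B3LYP-D3(BJ)/6-31G(d)//B3LYP-D3(BJ)/def2-SVP gives a barrier, counted from the separated molecules, that is 2.6 kcal/mol lower, in electronic energy in the gas phase. Keeping to the same family of methods, with B3LYP-D3(BJ)/def2-SVP as the reference, B3LYP-D3(BJ)/def2-TZVP//B3LYP-D3(BJ)/def2-SVP gives a barrier, counted from the separated molecules, that is 2.0 kcal/mol higher, in electronic energy in the gas phase. Moving away from that family, with B3LYP-D3(BJ)/def2-SVP as the reference, M06-2X/def2-TZVP//B3LYP-D3(BJ)/def2-SVP gives a barrier, counted from the separated molecules, that is 8.6 kcal/mol higher, in electronic energy in the gas phase.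

Where does the step lead, once the ring is closed? The step has a -53.8 kcal/mol reaction energy at ωB97M-V/def2-TZVP//B3LYP-D3(BJ)/def2-SVP in the gas phase, in electronic energy, between the minima at the two ends of the path. It also has a -42.8 kcal/mol reaction energy at B3LYP-D3(BJ)/def2-SVP in the gas phase, in electronic energy, between the minima at the two ends of the path.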